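`CC[B:9](CC)[CH2:2]/[CH:8]=[CH:1]/c1ccoc1>>CC[B:9](CC)[C@@H:1](c1ccoc1)[CH:8]=[CH2:2]`

`CC[B:9](CC)[CH2:2]/[CH:8]=[CH:1]/OC(F)(F)F>>CC[B:9](CC)[C@@H:1](OC(F)(F)F)[CH:8]=[CH2:2]`

The two reactions drawn here belong to one class: read from left to right, each is a 1,3-borotropic shift of an allylboron compound.

One group separates the two reactions: the substituent on C1 is a 3-furyl ring in the 3-furyl member and a trifluoromethoxy group in the trifluoromethoxy member. Each reactant is an allylboron compound in which the boron atom B9 carries two ethyl groups and an allyl chain. B9 is bonded to the methylene carbon C2, C2 is bonded to C8, and C8 is joined to C1 by a double bond. In the 3-furyl member, C1 is bonded to a carbon of a ring of five atoms, one of them oxygen. In the trifluoromethoxy member, C1 is bonded to an oxygen atom, and that oxygen is bonded to a carbon bearing three fluorine atoms. The bond changes are the same in both members. The B9-C1 bond forms and the B9-C2 bond breaks. C2-C8 rises to a double bond, and C8-C1 drops to a single bond. The changed group sits directly on C1, an atom that gains a bond, and its own link to C1 stays intact. Each product is again an organoborane with two ethyl groups on B9. Its C1 is a stereocentre bearing boron, hydrogen, the changed group and a vinyl group made up of C8 and the terminal methylene carbon C2.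

The zero of both barriers is the reactant at its lowest located minimum; gaps of 1.0 kcal/mol or less are left uncalled; one set of geometries, from the gas phase, serves both media; all barriers here are electronic energies from one level, B3LYP-D3(BJ)/def2-SVP. In the gas phase, the 3-furyl member has a barrier of 16.4 kcal/mol and the trifluoromethoxy member one of 14.5 kcal/mol; the trifluoromethoxy member's is the lower by 1.9 kcal/mol. For the 3-furyl member the barrier in a conductor-like polarizable continuum model of acetonitrile is 16.0 kcal/mol, for the trifluoromethoxy member it is 14.0 kcal/mol; between the two lies a gap of 2.0 kcal/mol, the trifluoromethoxy member being the lower. From the gas phase to the conductor-like model of acetonitrile the 3-furyl member's barrier moves by -0.4 kcal/mol and the trifluoromethoxy member's by -0.5 kcal/mol; taken as the trifluoromethoxy member's barrier less the 3-furyl member's, the gap is -1.9 kcal/mol in the gas phase and -2.0 kcal/mol in the conductor-like model of acetonitrile, a move of 0.1 kcal/mol. Across 130 counted pairs of 95 reactions in this class, the same change of medium moves a barrier by 2.6 kcal/mol in the median and a pair's gap by 0.3 kcal/mol, sizes without sign; eight of ten gaps move by 0.5 kcal/mol or less; among the 88 pairs with a called gap in the gas phase the order is the same in the conductor-like model of acetonitrile for 82, the other way round for none and too close to call for 6; the count takes in this pair too. As for a further pair of this class, take the gap in the gas phase as the estimate of the gap in the conductor-like model of acetonitrile, usually to within 0.5 kcal/mol; a single barrier is another matter: its median move, 2.6 kcal/mol, is at least twice the gap's, 0.3 kcal/mol; these numbers leave aside how near the continuum model comes to the truth. This pair's gap moves by 0.1 kcal/mol, within the allowance of 0.5 kcal/mol; the trifluoromethoxy member has the lower barrier in the gas phase and in the conductor-like model of acetonitrile alike: the order holds.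

How often such an estimate holds was counted on some computed cases of the class; for further cases it may hold less often.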